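I look at the drawing. `FC(F)[S@@:3](=[O:7])[S:4][CH2:9]c1ccccc1>>FC(F)[S:3][OH:7].c1ccc([CH:9]=[S:4])cc1` S3 carries the difluoromethyl group and the oxygen O7. S4 bridges S3 and C9. C9 carries the phenyl ring and H9. The step drawn here, read from left to right, is a syn elimination of a thiosulfinate over five centres, giving a thiocarbonyl compound and a sulfenic acid. I commit to the bond changes as drawn. H9-O7 forms. H9-C9 breaks, and S4-S3 breaks. C9-S4 rises to a double bond, and S3-O7 drops to a single bond. H9, O7, S3, S4 and C9 make up the ring of five atoms at the transition state.

Before any number, I turn to the forecaster's reasoning. The forecaster reasoned that the sulfur-sulfur bond is weak, so that breaking it should cost little. It reasoned that the phenyl ring should ease the removal of H9 from C9. The forecaster expected the difluoromethyl group to make O7 a weaker hydrogen acceptor and to push the barrier up a little. The forecaster judged that the two easing effects should outweigh this pull. For the end of the step, the forecaster argued that the new oxygen-hydrogen bond is strong, but that the new carbon-sulfur pi bond is weak. It expected the step to be clearly uphill in electronic energy, moderated by conjugation with the phenyl ring.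

Now I need a convention. Unless the sentence names something else, read every energy as electronic energy at ωB97M-V/def2-TZVP on geometries from B3LYP-D3(BJ)/def2-SVP in the gas phase and every barrier as measured from the reactant at its lowest located minimum. I start with the bare saddle point, and the calculation arrives at a barrier of 27.4 kcal/mol in electronic energy above the reactant at its lowest located minimum at ωB97M-V/def2-TZVP//B3LYP-D3(BJ)/def2-SVP in the gas phase. Concerning the height of that saddle point, the blind forecast of 29.0 kcal/mol for the barrier in electronic energy above the reactant at its lowest located minimum at ωB97M-V/def2-TZVP//B3LYP-D3(BJ)/def2-SVP in the gas phase proved 1.6 kcal/mol too high, which counts as a hit.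

I go on through the kinds of energy. Zero-point motion comes in with a barrier of 24.0 kcal/mol in electronic energy with zero-point energy above the reactant at its lowest located minimum at ωB97M-V/def2-TZVP//B3LYP-D3(BJ)/def2-SVP in the gas phase. Next I write down a barrier of 23.7 kcal/mol in enthalpy above the reactant at its lowest located minimum at ωB97M-V/def2-TZVP//B3LYP-D3(BJ)/def2-SVP in the gas phase. The free energy of activation is the gap in free energy between the transition state and the reactant, the quantity that enters the rate of a step. I take a barrier of 24.1 kcal/mol in free energy (harmonic, 1 atm) above the reactant at its lowest located minimum at ωB97M-V/def2-TZVP//B3LYP-D3(BJ)/def2-SVP in the gas phase. The treatment of the low modes gives a barrier of 24.2 kcal/mol in free energy (low modes after Grimme, 1 atm) above the reactant at its lowest located minimum at ωB97M-V/def2-TZVP//B3LYP-D3(BJ)/def2-SVP in the gas phase. The standard state is next, and I note a barrier of 24.1 kcal/mol in free energy (harmonic, 1 M) above the reactant at its lowest located minimum at ωB97M-V/def2-TZVP//B3LYP-D3(BJ)/def2-SVP in the gas phase. Its partner entry is a barrier of 24.2 kcal/mol in free energy (low modes after Grimme, 1 M) above the reactant at its lowest located minimum at ωB97M-V/def2-TZVP//B3LYP-D3(BJ)/def2-SVP in the gas phase.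

Now the start of the count. The path has a minimum of its own at the reactant end. Counting from that point, I get a barrier of 24.6 kcal/mol in electronic energy above the minimum at the reactant end of the path at ωB97M-V/def2-TZVP//B3LYP-D3(BJ)/def2-SVP in the gas phase.

Where does the step lead? I find a reaction energy of 7.6 kcal/mol in electronic energy between the minima at the two ends of the path at ωB97M-V/def2-TZVP//B3LYP-D3(BJ)/def2-SVP in the gas phase. I also find a reaction energy of -0.9 kcal/mol in electronic energy between the minima at the two ends of the path at B3LYP-D3(BJ)/def2-SVP in the gas phase. I then have a reaction energy of 15.1 kcal/mol in electronic energy between the separate, relaxed molecules of the two sides at ωB97M-V/def2-TZVP//B3LYP-D3(BJ)/def2-SVP in the gas phase. The blind forecast of 17.0 kcal/mol for the reaction energy in electronic energy between the separate, relaxed molecules of the two sides at ωB97M-V/def2-TZVP//B3LYP-D3(BJ)/def2-SVP in the gas phase proved 1.9 kcal/mol too high, which counts as a hit.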